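`CC(=O)[N-:9]/[N+:3](C)=[N:8]/C.c1ccc([C:4]#[CH:1])nc1`

The ring of atoms in which the bonds change holds five atoms at the saddle point: N9, N3 and N8 from one molecule, C4 and C1 from the other. The reaction as drawn is `CC(=O)[N-:9]/[N+:3](C)=[N:8]/C.c1ccc([C:4]#[CH:1])nc1>>CC(=O)[N:9]1[N:3](C)[N:8](C)[C:4](c2ccccn2)=[CH:1]1`.

As drawn, from left to right, this step is a 1,3-dipolar cycloaddition of an azimine to an alkyne.

What does the azimine bring to the reacting atoms? The azimine `C/[N:8]=[N+:3](\C)[N-:9]C(C)=O` is a chain of three nitrogen atoms, with N3 in the middle. N3 carries the formal positive charge and a methyl group. It is joined to N8 by a double bond and to N9 by a single bond. N9 carries the formal negative charge and an acetyl group, bonded through the carbonyl carbon. N8, at the other end of the chain, carries a methyl group of its own.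

What does the alkyne bring? In `[CH:1]#[C:4]c1ccccn1`, C4 and C1 are joined by a triple bond. C1 carries a hydrogen atom. C4 carries a pyridine ring, bonded through the ring carbon next to the ring nitrogen. The two ends of the alkyne therefore differ, and the two ends of the nitrogen chain differ too.

Which atoms become bonded? Two bonds form. N8-C4 forms between the methyl-bearing end of the chain and the alkyne carbon that bears the pyridine ring. N9-C1 forms between the acetyl-bearing end of the chain and the alkyne carbon that bears the hydrogen atom.

What happens to the multiple bonds? N8-N3 drops to a single bond, and C4-C1 drops to a double bond. As drawn, no bond breaks.

What stands at the end of the step? The product is `CC(=O)[N:9]1[CH:1]=[C:4](c2ccccn2)[N:8](C)[N:3]1C`. A ring closes through N9, N3, N8, C4 and C1, and the drawn structure has no formal charges left. Each nitrogen atom of the ring keeps its group: the acetyl group on N9 and a methyl group on each of N3 and N8. C4 keeps the pyridine ring and stands between N8 and C1. C1 keeps its hydrogen atom and stands between C4 and N9.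

Energies are electronic, at B3LYP-D3(BJ)/def2-SVP in the gas phase, counted from the complex of the two partners; how far a bond has come means the share made of its change in Wiberg bond order between the path's two ends. The barrier comes to 13.2 kcal/mol, the reaction energy to -56.5 kcal/mol. At the saddle point N8-C4 measures 2.31 Å (bond order 0.26) and N9-C1 measures 2.03 Å (bond order 0.39).

30%: so far, on the mean, the two forming bonds have come at the saddle point; over 158 steps of the class, computed alike, the median is 30%, and the middle eight tenths run from 28% to 32%: this step lies inside that span. Cut in two at their median reaction energy, -51.5 kcal/mol, these steps stand so: the more downhill half has its saddle points at a median of 29%, the other half at 30%: within a point of each other: in this class the two halves do not part; this step is of the more downhill half. Beside two other classes computed alike, from the most downhill on, each with its median reaction energy and the median of how far the bonds have come at its saddle points: this step's own class, 158 steps: -51.5 kcal/mol, 30%; 37 steps of the kind a transfer of two hydrogens from formic acid to an imine, drawn as one step: -17.3 kcal/mol, 50%; 74 steps of the kind a loss of dinitrogen from a 2,5-disubstituted tetrazole to a nitrile imine: +20.4 kcal/mol, 68%. On a next step of this step's class allow for 2 points to either side of the class's median: eight of ten or more of its steps lie within that.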